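A: Can you walk me through this reaction, starting from the structures?

B: Gladly, and we can take it slowly, because the drawing already tells us a good deal. Here is the reaction as drawn: `[CH:4]#[N+:2][NH-:8].COC[CH:1]=[C:5](C)C>>COC[C@@H:1]1[CH:4]=[N:2][NH:8][C:5]1(C)C`. In the left-hand partner, C4 carries one hydrogen and is triple-bonded to N2, which bears a formal plus charge. N8 is bonded to N2, carries one hydrogen and bears the formal minus charge. So C4, N2 and N8 make a chain of three atoms. In the other partner, C1 and C5 are joined by a double bond. C1 carries a hydrogen and the methoxymethyl group, and C5 carries two methyl groups.

As drawn, from left to right, this step is a 1,3-dipolar cycloaddition of a nitrile imine to an alkene.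

The product on the right holds a five-membered ring. Two bonds must form to close it, C4-C1 and N8-C5, so each end of the chain is joined to one carbon of the alkene. C1-C5 drops to a single bond. C4-N2 is drawn triple on the left and double on the right. In the product, N8 still carries its hydrogen, C4 still carries its own, the two methyl groups stay on C5, and the methoxymethyl group stays on C1. The formal charges on N2 and N8 are gone. At the transition state, the reacting atoms form a ring of five atoms.

Now we can follow the path from the reactant end, with a word on how to read the numbers. Unless the sentence names something else, read every energy as electronic energy at B3LYP-D3(BJ)/def2-SVP in the gas phase and every barrier as measured from the complex of the two partners. The bond orders are of Wiberg's kind, in the IAO basis.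

Take the pairs of atoms that are to bond, C4 with C1 and N8 with C5: at 26% of the stretch of the path in which the bonds change, the electronic energy at B3LYP-D3(BJ)/def2-SVP in the gas phase is 15.0 kcal/mol above the complex of the two partners, with C4-C1 at 2.31 Å (bond order 0.23), N8-C5 at 2.50 Å (0.16).

Where does the transition state lie? The transition state lies at 30% of the stretch of the path in which the bonds change.

How far have the forming bonds come there? The two forming bonds have made 24% of their change in bond order at the transition state, on average: by that measure (under 40% early, over 60% late) it is early; where it lies on the way, in per cent of the stretch, is another measure.

How high is the barrier? The calculation finds a barrier that comes to 15.1 kcal/mol above the complex of the two partners, in electronic energy at B3LYP-D3(BJ)/def2-SVP in the gas phase. Beside it stands a barrier that comes to 15.8 kcal/mol above the complex of the two partners, in electronic energy at ωB97M-V/def2-TZVP//B3LYP-D3(BJ)/def2-SVP in the gas phase.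

The path has a single stage.

Go on to the same atoms, C4 with C1 and N8 with C5: at 96% of the stretch of the path in which the bonds change, the electronic energy at B3LYP-D3(BJ)/def2-SVP in the gas phase is 37.4 kcal/mol below the complex of the two partners, with C4-C1 at 1.55 Å (bond order 0.97), N8-C5 at 1.75 Å (0.84).

From the point at 96% of that stretch the energy has 14.6 kcal/mol yet to fall to the minimum at the product end of the path. The step has a reaction energy that comes to -52.0 kcal/mol between the minima at the two ends of the path, in electronic energy at B3LYP-D3(BJ)/def2-SVP in the gas phase. With the geometries unchanged, a better level, ωB97M-V/def2-TZVP, gives this step a reaction energy of -61.2 kcal/mol.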